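`CC(C)(C)[N:8]=[N+:6]=[N-:3].C1[CH:1]=[CH:5]1>>CC(C)(C)[N:8]1[N:6]=[N:3][C@@H:5]2C[C@H:1]12`

`Cc1ccc([N:8]=[N+:6]=[N-:3])cc1.C1[CH:1]=[CH:5]1>>Cc1ccc([N:8]2[N:6]=[N:3][C@@H:5]3C[C@H:1]23)cc1`

One class holds both reactions shown: taken from left to right as drawn, either one is a 1,3-dipolar cycloaddition of an azide to an alkene.

The two reactions differ in one group, the one on N8: the tert-butyl member carries a tert-butyl group there, and the 4-methylphenyl member a 4-methylphenyl group, joined through a ring carbon with its methyl group para to N8. On the left of each arrow I see two molecules: the azide, a chain of three nitrogens N8, N6 and N3 with the group at the N8 end, and cyclopropene, a three-carbon ring with its double bond between C1 and C5. On the right stands one molecule. It has two new bonds that the left side lacks, N8-C1 and N3-C5. These close a five-membered ring of N8, N6, N3, C5 and C1, which shares the C1-C5 edge with the three-membered carbon ring. C1-C5 drops to a single bond, and N8-N6 drops to a single bond as well. The plus charge on N6 and the minus charge on N3 of the azide are absent from the product. The group sits directly on an atom whose bonds change, on both sides: on the left N8 holds the group and N6, and on the right it holds the group, N6 and C1.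

For both members the reaction energy is taken between the separate, relaxed molecules of the two sides, right-hand side less left-hand side; lower means more negative or less positive, and a lower member is named only where the two differ by more than 1.0 kcal/mol; at neither level is a structure relaxed again: reactants and products stand as optimised at B3LYP-D3(BJ)/def2-SVP; what is compared throughout is the electronic reaction energy in the gas phase.

The tert-butyl member has a reaction energy of -45.8 kcal/mol at B3LYP/def2-SVP, the 4-methylphenyl member one of -48.3 kcal/mol: the 4-methylphenyl member is lower in reaction energy by 2.5 kcal/mol.

The reaction energies at B3LYP-D3(BJ)/def2-SVP are -52.2 kcal/mol (the tert-butyl member) and -53.9 kcal/mol (the 4-methylphenyl member): a difference of 1.7 kcal/mol, and the 4-methylphenyl member lies lower.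

The difference, the 4-methylphenyl member's reaction energy less the tert-butyl member's, is what a formal exchange would cost or give: the 4-methylphenyl member's reaction forwards together with the tert-butyl member's backwards.

The shifts from B3LYP/def2-SVP to B3LYP-D3(BJ)/def2-SVP are -6.4 kcal/mol (the tert-butyl member) and -5.6 kcal/mol (the 4-methylphenyl member): the difference goes from -2.5 kcal/mol to -1.7 kcal/mol, a change of 0.8 kcal/mol.

For this class the count runs over 490 pairs, which draw on 505 reactions: a pair's difference changes by a median of 0.7 kcal/mol, against 7.2 kcal/mol for a reaction energy alone, both as sizes; in eight pairs out of ten the change is 1.2 kcal/mol or less; a lower member is named at B3LYP/def2-SVP in 353 pairs; at B3LYP-D3(BJ)/def2-SVP that member stays lower in 310, gives way in none, and the call is too close in 43; this pair was itself counted.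

For a pair of the class that was not counted, no correction is applied: the difference at B3LYP/def2-SVP is taken over at B3LYP-D3(BJ)/def2-SVP, and eight times out of ten that misses by 1.2 kcal/mol or less; of the 353 ranked pairs the ranking survives in 310; one reaction energy alone shifts by 7.2 kcal/mol in the median, at least double the 0.7 kcal/mol of a difference; whether either level is right in itself, these counts do not say.

For this pair the rule is off by 0.8 kcal/mol, a miss within the 1.2 kcal/mol that covers eight pairs in ten; and the 4-methylphenyl member keeps the lower reaction energy from B3LYP/def2-SVP to B3LYP-D3(BJ)/def2-SVP.

How often such an estimate holds was counted on some computed cases of the class; for further cases it may hold less often.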